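Bonds to make and break, by label, in `CC(=O)c1ccc([C:1]([CH2:9][B:2](C)C)=[O:4])cc1>>CC(=O)c1ccc([C:1](=[CH2:9])[O:4][B:2](C)C)cc1`: B2-O4 forms and B2-C9 breaks.

The step drawn here, read from left to right, is a 1,3-shift of boron from carbon to oxygen in an alpha-boryl ketone.

Left side first. This molecule is a ketone on a benzene ring. C1 is the carbonyl carbon: a double bond joins it to O4, one single bond joins it to a ring carbon, and another joins it to the methylene carbon C9. C9 carries two hydrogens and B2. B2 is a boron that bears two methyl groups besides C9. O4 has C1 as its one neighbour on this side. The ring has two substituents, para to each other, and four ring hydrogens. The substituent opposite C1 is an acetyl group, a second ketone with no labels on it.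

Now the right side, a boron enolate. C9-C1 rises to a double bond, and C9 becomes a terminal methylene end with its two hydrogens. C1-O4 drops to a single bond. C1 is now a vinyl carbon bearing the ring, C9 and O4. O4 is a two-coordinate oxygen that bridges C1 and B2. The boron on this side is bonded to O4 and to two methyl groups. Neither molecule carries a formal charge as drawn, and the two have the same atoms, which makes them isomers.

One set of geometries, optimised at B3LYP-D3(BJ)/def2-SVP, serves both levels; reaction energies are differences between the reactant and the product, each at its lowest located minimum; all energies are electronic energies in the gas phase.

The reaction energy of this step is -19.0 kcal/mol at M06-2X/def2-TZVP, -16.2 kcal/mol at ωB97M-V/def2-TZVP; that is a shift of +2.8 kcal/mol.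

Over 68 counted steps of this class, the median shift is +2.8 kcal/mol, with eight of ten between +2.5 kcal/mol and +3.6 kcal/mol; this step, one of those counted, lies inside that span.

For a further step of this class, its reaction energy at M06-2X/def2-TZVP plus 2.8 kcal/mol stands for the one at ωB97M-V/def2-TZVP, give or take 0.8 kcal/mol (how far that span reaches from its median); the margin is on the shift between the two levels alone, not on how accurate either level is.

On this step -19.0 kcal/mol plus 2.8 kcal/mol gives -16.2 kcal/mol, which is the value computed at ωB97M-V/def2-TZVP to the tenth.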